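Start with what the forecaster could see, and what not. It had the drawn structures, the list of bonds that change, and the questions to be answered; it had no number from any calculation. You are in the same position for a moment, so look at the reactant, `[H]/N=[C:8](/[N:1]=[C:3](N)[NH2:6])[CH:2]=C`. The carbon C8 carries an imine nitrogen, the vinyl carbon C2 and the nitrogen N1. N1 is drawn with a double bond to C3, and C3 carries two amino groups, one of which is N6 with the hydrogen H6. On the other side stand two molecules, `[H]/[N:6]=[C:3](\N)[N:1]=[C:8]=N` and `C=[CH2:2]`.

What has to change between these pictures? C2-H6 forms, N6-H6 breaks, and C8-C2 breaks. In the drawings C3-N6 rises to a double bond, C3-N1 drops to a single bond, and C8-N1 rises to a double bond. Count the reacting atoms round, H6, N6, C3, N1, C8, C2, and you have a ring of six atoms at the transition state.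

How did the forecaster argue toward a barrier? The forecaster reasoned that a hydrogen given up by nitrogen should cost less than one given up by carbon, because it thought the bond from nitrogen to hydrogen weaker and more polar. It reasoned that the amino group on C3 and the imino group on C8 would steady the cumulated product as it develops. Against that, the forecaster judged that cutting a carbon-carbon bond to a vinyl carbon would be costly, and that the conjugation between the vinyl group and C8 would have to be given up. It therefore expected a barrier somewhat below that of the all-carbon counterpart of this fragmentation.

And the geometry? The forecaster pictured the hydrogen roughly in the middle between its two partners, and it expected the distance to N6 to be the shorter of the two. The forecaster argued that bond breaking and bond forming would advance alike, so it expected a central transition state.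

The saddle point and the energies are the RGD1 data set's: electronic energies at B3LYP-D3/TZVP in the gas phase, each side as the set optimised it, each molecule on its own. The set assigned the saddle point to this reaction with a trained classifier and reports no path followed from it at a DFT level. Bond orders (Wiberg, IAO basis) and IAO charges are ours, at B3LYP-D3(BJ)/def2-SVP on the set's geometries.

Now to the saddle point itself, beginning with the hydrogen. On the carbon side the optimised structure has C2-H6 measuring 1.30 Å at the transition state; the forecast of 1.45 Å for C2-H6 came out 0.15 Å too long, which counts as a hit. On the nitrogen side you find N6-H6 measuring 1.37 Å, and here the forecast of 1.30 Å for N6-H6 came out 0.07 Å too short, which counts as a hit. The guess that the distance to N6 would be the shorter, however, does not hold: the hydrogen sits closer to C2. The third changing bond of the ring appears with C8-C2 measuring 1.99 Å.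

How far has each bond come? The bond orders answer that: C2-H6 stands at 52% of its change in bond order, N6-H6 stands at 58% of its change in bond order, and C8-C2 stands at 59% of its change in bond order. For the two breaking bonds, at the transition state, C8-C2 and N6-H6 are about equally far along. Put into one figure, on average the three forming and breaking bonds stand at 56% of their change in bond order at the transition state, and the ring as a whole shows a synchronicity of 0.96 at the transition state. On where that places the saddle point: the blind forecast that the transition state would be central holds: the transition state is central.

What about the three bonds of the backbone that only shift their order? The calculation finds a C3-N6 bond order of 1.46 at the transition state, a C3-N1 bond order of 1.24 and a C8-N1 bond order of 1.49.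

The energies remain. Making the two products from the reactant comes with a reaction energy of 30.7 kcal/mol. For the way back, there is a reverse barrier above the separate products that comes to 32.4 kcal/mol. How high is the forward climb? The computed answer is a 63.0 kcal/mol barrier above the reactant, and the blind forecast of 44.0 kcal/mol for the barrier came out 19.0 kcal/mol too low.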